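Bonds to sort out in `CC(C)OC[C:1]#[CH:2].C[S:7][OH:5]>>CC(C)OC[C:1](=[CH2:2])[S@@:7](C)=[O:5]`: C2-H5 and C1-S7 form, O5-H5 breaks. As drawn, from left to right, this step is a syn addition of a sulfenic acid to an alkyne over five centres, giving the vinyl sulfoxide.

Left side, molecule one: `[CH:2]#[C:1]COC(C)C`, an ether with an isopropyl group on one side of its oxygen and a propargyl group on the other. C2 is the terminal alkyne carbon, with one hydrogen of its own; C1 is the inner alkyne carbon and carries the methylene group linked to the ether oxygen. Molecule two is `C[S:7][OH:5]`, methanesulfenic acid: S7 holds a methyl group and O5, and O5 holds H5. H5 passes from O5 to C2.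

Right side: `[CH2:2]=[C:1](COC(C)C)[S@@:7](C)=[O:5]`. C2 is now a terminal methylene carbon, its two hydrogens being the one it came with and the former H5. C2-C1 is drawn triple on the left and double on the right. C1 is bonded to C2, S7 and the methylene group of the ether arm, and carries no hydrogen. S7 bears the methyl group, C1 and O5, and the sulfur-oxygen link, single in the acid, is drawn double in the sulfoxide. The drawing gives S7 a defined configuration.

The energies are electronic, in the gas phase; the geometries come from B3LYP-D3(BJ)/def2-SVP and stay the same at both levels; reaction energies are differences between the separate, relaxed molecules of the two sides. This step's reaction energy reads -31.2 kcal/mol at M06-2X/def2-TZVP and -33.7 kcal/mol at ωB97M-V/def2-TZVP, a shift of -2.5 kcal/mol. Among the 289 steps counted for this class, the shift has its median at -2.9 kcal/mol; -3.4 kcal/mol to -2.6 kcal/mol holds eight of ten; this step is among those counted and lies over that span. As to a further step of the class, the estimate of the reaction energy at ωB97M-V/def2-TZVP is the value at M06-2X/def2-TZVP less 2.9 kcal/mol, with a margin of 0.5 kcal/mol, that span's farthest reach from its median; what the margin covers is the shift's spread among the counted steps, not the error of either level. Worked on this step, -31.2 kcal/mol less 2.9 kcal/mol makes -34.1 kcal/mol; the value computed at ωB97M-V/def2-TZVP is -33.7 kcal/mol, 0.4 kcal/mol away, inside the margin; since the margin is the span's longer side, a step beyond the end nearer the median can still lie inside it.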